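Here is the reaction as drawn: `C[C:9](=[O:4])[CH:2]=[C:7]=[O:6].C[Si](C)(C)[C:1]#[CH:3]>>C[Si](C)(C)[c:1]1[c:7](=[O:6])[cH:2][c:9](C)[o:4][cH:3]1`. As drawn, from left to right, this step is a [4+2] cycloaddition of an alpha-oxoketene with an alkyne to a 4H-pyran-4-one. Which bonds have to be made, and which broken? Two bonds have to be made, O4-C3 and C7-C1, and the drawing shows none that breaks outright. Everything else is a change of bond order.

Take the alpha-oxoketene. C9 carries a methyl group, holds O4 as a carbonyl oxygen and is joined by a single bond to C2. C2 bears one hydrogen and is doubly bonded to C7, and C7 is doubly bonded to O6. Now the alkyne. C1 and C3 are joined by a triple bond; C1 carries the trimethylsilyl group and C3 carries a hydrogen.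

Which end of the alkyne goes where? O4 bonds to C3, the end with the hydrogen, and C7 bonds to C1, the end with the trimethylsilyl group.

What has to happen inside the alpha-oxoketene? O4-C9 drops to a single bond. C9-C2 rises to a double bond. C2-C7 drops to a single bond. And in the alkyne? C3-C1 drops to a double bond.

What is new in the product? A six-membered ring of O4, C3, C1, C7, C2 and C9: O4 is its ring oxygen, C7 carries O6 as a carbonyl oxygen, and the trimethylsilyl group stands on C1, the ring neighbour of C7.

Gas phase, electronic energies, barriers from the separated molecules; the geometries come from B3LYP-D3(BJ)/def2-SVP. This step's barrier reads 11.6 kcal/mol at B3LYP-D3(BJ)/def2-SVP and 20.0 kcal/mol at ωB97M-V/def2-TZVP, a move by +8.4 kcal/mol. Over 47 steps of the class, computed alike, that change has a median of +7.3 kcal/mol; its middle eight tenths run from +6.1 kcal/mol to +8.3 kcal/mol: this step lies over the upper end of that span. For a next step of this class computed alike: add the class's median to the barrier at B3LYP-D3(BJ)/def2-SVP and allow for 1.2 kcal/mol: so near the sum came to the barrier at ωB97M-V/def2-TZVP in eight of ten or more of these steps. Tried on this step: 18.9 kcal/mol expected, 20.0 kcal/mol found at ωB97M-V/def2-TZVP: off by 1.1 kcal/mol, inside the allowance.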